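`[Au+:7]<-1(<-[P:1](C)(C)C)<-[C:5](C)#[C:6]1c1c([n+](c(n(c1)[C@H]1[C@H](O)[C@H](O)[C@@H](CO)O1)=O)[O-:3])[NH2:4]`

The organic partner is a cytidine carrying a propynyl group, and the alkyne of that group sits side-on on gold through C5 and C6: `[Au+:7]<-1(<-[P:1](C)(C)C)<-[C:5](C)#[C:6]1c1c([n+](c(n(c1)[C@H]1[C@H](O)[C@H](O)[C@@H](CO)O1)=O)[O-:3])[NH2:4]>>[Au:7](<-[P:1](C)(C)C)[C:6]1c2c([n+](c(=O)n([C@@H]3O[C@@H]([C@@H](O)[C@H]3O)CO)c2)[O-:3])[NH2+:4][C:5]=1C`. The step is the closure of a five-membered ring by a neighbouring heteroatom on a gold-bound alkyne. C6 hangs on a carbon of the pyrimidine ring, and C5 carries the methyl group. The adjacent ring carbon holds N4, which bears H4 and a further hydrogen, and the ring nitrogen beside that carbon holds O3. A ring carbonyl sits between both ring nitrogens, and the remaining ring nitrogen carries a furanose sugar with its hydroxyl groups and a hydroxymethyl group. At the start Au7 carries trimethylphosphine. Energies and structures were taken from a neural network potential named OrbMol v2. By the drawing, C5-N4 forms while Au7-C5 breaks. In the drawn end, gold sits on C6 alone, N4 keeps both its hydrogens, and the new ring holds N4, C5, C6 and the pair of ring carbons between them, fused to the pyrimidine ring. The complex carries a single positive charge overall, with no counterion.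

The drawing leaves several matters open. How far has N4 reached C5 at the saddle, and how far has gold let go of C5? Does gold slide onto C6 as it leaves, and what happens to the length of C6-C5? Does the line through P1, Au7 and C6 survive, and does Au7-P1 feel the change? What becomes of the contact between H4 and O3? And what does the step cost?

Take the forming and breaking links in turn. C5-N4 is 2.22 Å at the saddle point and 1.54 Å in the product form. Au7-C5 passes from 2.27 Å in the reactant form to 2.81 Å in the transition state and to 3.09 Å in the product form. Now the gold and the alkyne. Au7-C6 is 2.33 Å in the reactant form, 2.10 Å in the transition state and 2.07 Å in the product form. C6-C5 passes from 1.23 Å through 1.27 Å in the transition structure to 1.34 Å. At the saddle point the angle Au7-C6-C5 comes to 110°; it is 72° in the reactant form and 129° in the product form. The phosphine side comes next. At the saddle point the angle P1-Au7-C6 is 177°, in the product form 176°. At the saddle point Au7-P1 is 2.30 Å; it is 2.29 Å in the reactant form and 2.31 Å in the product form. H4···O3 comes to 2.3 Å in the transition state, against 2.0 Å in the reactant form and 2.7 Å in the product form.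

That leaves the cost. OrbMol v2 approximates ωB97M-V/def2-TZVPD; a small network trained at this level on similar steps corrected its electronic energies. The electronic energies hold no zero-point energy. The measure is gas-phase electronic energy, from the starting form. The step passes through a saddle point 20.4 kcal/mol above the start. A single initial conformer lies behind the barrier. Counted from the start, the final form is 4.9 kcal/mol higher. The ring-opened form lies across 15.5 kcal/mol for the reverse step.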